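`C/[CH:6]=[N+:5](/C)[O-:2].C/[CH:9]=[N:4]/C`

One methyl group sits on each of C6, N5, C9 and N4 in `C/[CH:6]=[N+:5](/C)[O-:2].C/[CH:9]=[N:4]/C>>C[C@@H:6]1[N:5](C)[O:2][C@H:9](C)[N:4]1C`. The step drawn here, read from left to right, is a 1,3-dipolar cycloaddition of a nitrone to an imine. On the left, the nitrone has C6, which also bears one hydrogen, double-bonded to N5. N5 carries the positive charge, and O2, bonded to N5 alone, carries the negative charge. The imine has C9, which also bears one hydrogen, double-bonded to N4. On the right stands one neutral molecule, a saturated five-membered ring that runs C6, N5, O2, C9, N4 and back to C6. C6-N4 forms, joining the nitrone carbon to the imine nitrogen. O2-C9 forms, joining the nitrone oxygen to the imine carbon. C6-N5 drops to a single bond, and N4-C9 drops to a single bond. The two formal charges are gone on the product side. C6 and C9 each have a defined configuration in the ring as drawn. The energies are electronic, in the gas phase; the geometries come from B3LYP-D3(BJ)/def2-SVP and stay the same at both levels; by reaction energy is meant the difference between the separate, relaxed molecules of the two sides. At B3LYP-D3(BJ)/def2-SVP this step's reaction energy is -21.3 kcal/mol; at B3LYP-D3(BJ)/def2-TZVP it is -13.1 kcal/mol: the reaction energy shifts by +8.2 kcal/mol. Over 73 counted steps of this class, the median shift is +7.7 kcal/mol and eight of ten fall between +6.9 kcal/mol and +9.6 kcal/mol; this step, one of those counted, lies inside that span. With a further step of this class in hand, the estimate of the reaction energy at B3LYP-D3(BJ)/def2-TZVP is the value at B3LYP-D3(BJ)/def2-SVP plus 7.7 kcal/mol, give or take 1.9 kcal/mol, that span's farthest reach from its median; what the margin covers is the shift's spread among the counted steps, not the error of either level. For this step the rule yields -21.3 kcal/mol plus 7.7 kcal/mol, that is -13.6 kcal/mol, where B3LYP-D3(BJ)/def2-TZVP gives -13.1 kcal/mol, a gap of 0.5 kcal/mol, inside the margin. B3LYP-D3(BJ)/def2-TZVP puts this step's reaction energy too high: on the same geometries ωB97M-V/def2-TZVP gives -24.1 kcal/mol.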